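How high is the climb for this open chain to close into a ring, and where does the closure end? Look at the drawing with me:

`CO[C:7](=[CH2:2])[CH-:4][N+:1]#[C:5]c1cc(F)cc(F)c1>>CO[C:7]1=[CH:4][N:1]=[C:5](c2cc(F)cc(F)c2)[CH2:2]1`

The step drawn here, read from left to right, is a 1,5-electrocyclisation of a C-vinyl nitrile ylide.

Read the left side atom by atom. C7 carries a methoxy group and a double bond to the methylene end, C2. C7 is also joined to C4, which bears the formal negative charge. C4 is joined to N1, which bears the formal positive charge, and N1 has a triple bond to C5. A phenyl ring with two fluorines sits on C5.

Now the right side. The product is a five-membered ring of four carbons and one nitrogen. What has to happen? One bond forms, C5-C2, and no bond breaks. The rest is a shift of the drawn bonds: C7-C2 drops to a single bond, C4-C7 rises to a double bond, and C5-N1 goes from triple to double.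

That leaves you with questions. How far apart are the two ends at the transition state? How far has the new bond come by then, and where do its neighbours stand?

Take the distance. The optimised structures have C5-C2 at 2.44 Å at the transition state, and then C5-C2 at 1.51 Å at the product end of the path.

Next, the electronic picture. For everything that follows, the charges are IAO charges and the bond orders are of Wiberg's kind, in the IAO basis, at B3LYP-D3(BJ)/def2-SVP. C5-C2 stands at 25% of its change in bond order at the transition state, and you read C5-C2 with a bond order of 0.30. What about the carbon chain? There you find C4-C7 with a bond order of 1.24 and C7-C2 with a bond order of 1.49. On either side of the nitrogen, the same structure has C5-N1 with a bond order of 1.84 and C4-N1 with a bond order of 1.44.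

Does either end of the new bond shift in charge on the way there? The calculation has C5 with a charge of -0.05 e at the reactant end of the path and C5 with a charge of 0.03 e at the transition state. For the methylene end, you read C2 with a charge of -0.41 e at the reactant end of the path and C2 with a charge of -0.41 e at the transition state.

Where between reactant and product does this structure lie? The saddle point is early, and along the path the bonds change in one stage.

So, back to the opening question: how high is the climb? Unless the sentence names something else, read every energy as electronic energy at ωB97M-V/def2-TZVP on geometries from B3LYP-D3(BJ)/def2-SVP in the gas phase and every barrier as measured from the reactant at its lowest located minimum. The calculation gives an 11.2 kcal/mol barrier in electronic energy above the reactant at its lowest located minimum at ωB97M-V/def2-TZVP//B3LYP-D3(BJ)/def2-SVP in the gas phase.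

And where does the step end? The ring closes with a reaction energy that comes to -49.9 kcal/mol in electronic energy between the reactant and the product, each at its lowest located minimum at ωB97M-V/def2-TZVP//B3LYP-D3(BJ)/def2-SVP in the gas phase.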